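In the reactant `[H]/[N:6]=[C:8]1/CO[C@H:4](C)[O:2]1` a five-membered ring holds two oxygen atoms, a methylene group and two further carbons. C4 carries a methyl group and a hydrogen and is bonded to both ring oxygens, one of them O2. C8 lies between O2 and the methylene group and bears, outside the ring, a double bond to N6, whose only other partner is a hydrogen. In the product `C[C@H:4]1OC[C:8](=[O:2])[NH:6]1` the ring is again five-membered, but N6 now stands in it between C4 and C8, and O2 stands outside it as a carbonyl oxygen on C8. Read from the drawings, C4 changes its partner: C4-N6 forms and C4-O2 breaks. C8-O2 rises to a double bond, and C8-N6 drops to a single bond. The methylene group, the other ring oxygen and the methyl group keep their bonds throughout. At the saddle point the reacting atoms C4, O2, C8 and N6 form a ring of four atoms.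

The saddle point and the minima on both sides of it were optimised at B3LYP-D3(BJ)/def2-SVP in the gas phase; every other level enters as a single point on those structures. Two questions are open. How high is the barrier for moving C4 from O2 to N6? By how much does the number differ when the energy is taken at another level? As to the convention, barriers are counted from the minimum at the reactant end of the path; unless something else is named they are given in electronic energy, in the gas phase, at B3LYP-D3(BJ)/def2-SVP.

The shifts come before the barriers. The dispersion term is treated by itself: at B3LYP-D3(BJ)/def2-SVP, in electronic energy, the D3(BJ) dispersion term moves the barrier, counted from the minimum at the reactant end of the path, by 0.2 kcal/mol, which counts as about the same. For the change of both functional and basis set, set against B3LYP-D3(BJ)/def2-SVP, M06-2X/def2-TZVP//B3LYP-D3(BJ)/def2-SVP raises the barrier, counted from the minimum at the reactant end of the path, by 1.9 kcal/mol, both in electronic energy in the gas phase.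

The barriers themselves stand in the same order of levels. At the level of the geometry the migration of C4 has a barrier in electronic energy above the minimum at the reactant end of the path at B3LYP-D3(BJ)/def2-SVP in the gas phase that comes to 57.3 kcal/mol. With the dispersion term left out, the calculation gives a barrier in electronic energy above the minimum at the reactant end of the path at B3LYP/def2-SVP//B3LYP-D3(BJ)/def2-SVP in the gas phase that comes to 57.5 kcal/mol. The remaining single point yields a barrier in electronic energy above the minimum at the reactant end of the path at M06-2X/def2-TZVP//B3LYP-D3(BJ)/def2-SVP in the gas phase that comes to 59.2 kcal/mol.

The reaction energies are taken level by level in the same way. For the passage from the exocyclic imine to the ring amide, the optimised minima give a -14.7 kcal/mol reaction energy in electronic energy between the minima at the two ends of the path at B3LYP-D3(BJ)/def2-SVP in the gas phase. Next comes a -14.2 kcal/mol reaction energy in electronic energy between the minima at the two ends of the path at B3LYP/def2-SVP//B3LYP-D3(BJ)/def2-SVP in the gas phase. The third value is a -11.9 kcal/mol reaction energy in electronic energy between the minima at the two ends of the path at M06-2X/def2-TZVP//B3LYP-D3(BJ)/def2-SVP in the gas phase.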